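Two bonds have to be made in `CC(C)(C)[N+:2](=[CH2:6])[O-:3].CCO[C:9]#[CH:4]>>CCO[C:9]1=[CH:4][CH2:6][N:2](C(C)(C)C)[O:3]1`: C6-C4 and O3-C9. Take the two partners one at a time. In `CC(C)(C)[N+:2](=[CH2:6])[O-:3]`, C6 is a methylene carbon, double-bonded to N2. N2 carries a formal plus charge and the tert-butyl group, and O3 is attached to N2 with a formal minus charge. The atoms C6, N2 and O3 therefore form a chain, and its two ends are the atoms that have to take up new bonds. In `CCO[C:9]#[CH:4]`, C4 and C9 are the two carbons of the triple bond: C4 carries the one hydrogen, and C9 carries the ethoxy group through its oxygen. The drawing pairs C6 with C4 and O3 with C9, so C9 ends up bound to two oxygens.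

No bond is drawn as broken outright. C6-N2 drops to a single bond, and N2 ends up neutral, with single bonds to O3, C6 and the tert-butyl group. C4-C9 goes from a triple bond to a double bond. The product `CCO[C:9]1=[CH:4][CH2:6][N:2](C(C)(C)C)[O:3]1` holds a ring of five atoms, with the ethoxy group still on C9 and the tert-butyl group still on N2.

The step drawn here, read from left to right, is a 1,3-dipolar cycloaddition of a nitrone to an alkyne. The drawing shows the two ends of the path and leaves the way between them open. Here the level is B3LYP-D3(BJ)/def2-SVP in the gas phase, energies are told in electronic energy and a barrier is measured from the complex of the two partners, save where something else is named. By bond order is meant the Wiberg bond order in the IAO basis.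

Watch C6 against C4, and O3 against C9, in the calculation: at 3% of the stretch of the path in which the bonds change, the electronic energy at B3LYP-D3(BJ)/def2-SVP in the gas phase is 6.6 kcal/mol above the complex of the two partners, with C6-C4 at 2.62 Å (bond order 0.06), O3-C9 at 2.58 Å (0.06). Where along the path does the transition state lie? The transition state comes at 35% of the stretch of the path in which the bonds change. Is that transition state early or late by its bond orders? Early or late is judged here by the bond orders: on average the two forming bonds have come 29% of their way at the transition state (early under 40%, late over 60%), which makes it early; the place on the way, in per cent of the stretch, is a second measure. How high is the climb to it? The calculation gives a 14.0 kcal/mol barrier in electronic energy above the complex of the two partners at B3LYP-D3(BJ)/def2-SVP in the gas phase. Beside that figure stands a 17.1 kcal/mol barrier in electronic energy above the complex of the two partners at ωB97M-V/def2-TZVP//B3LYP-D3(BJ)/def2-SVP in the gas phase. The path has a single stage.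

Look again at the pairs C6-C4 and O3-C9: at 73% of the stretch of the path in which the bonds change, the electronic energy at B3LYP-D3(BJ)/def2-SVP in the gas phase is 12.7 kcal/mol below the complex of the two partners, with C6-C4 at 1.63 Å (bond order 0.91), O3-C9 at 1.85 Å (0.66). From the point at 73% of that stretch the energy has 36.0 kcal/mol yet to fall to the minimum at the product end of the path. The step as a whole has a -48.7 kcal/mol reaction energy in electronic energy between the minima at the two ends of the path at B3LYP-D3(BJ)/def2-SVP in the gas phase.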